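A: In `N#C[C:6](=[CH2:5])[CH-:7][N+:3]#[C:8]c1cccc([N+](=O)[O-])c1>>N#C[C:6]1=[CH:7][N:3]=[C:8](c2cccc([N+](=O)[O-])c2)[CH2:5]1` one bond has to be made, C8-C5, and none has to be broken.

B: One bond for the whole change? Read me the chain on the left.

A: The chain has five atoms. C5 is a methylene end, double-bonded to C6. C6 carries the cyano group and a single bond to C7. C7 has one hydrogen and a formal negative charge. N3 has a formal positive charge and a triple bond to C8, and C8 carries the nitrophenyl group.

B: And on the right?

A: The two ends of the chain are joined, and the product as drawn holds a five-membered ring. The drawing has lost its formal charges on C7 and N3. C6-C5 drops to a single bond, C7-C6 rises to a double bond, and C8-N3 is drawn double.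

As drawn, from left to right, this step is a 1,5-electrocyclisation of a C-vinyl nitrile ylide.

B: What do the two ends have as neighbours?

A: C8 has two on the left, N3 and a ring carbon of the aryl group, and three on the right, with C5 added. C5 has C6 as its one heavy neighbour on the left, and C6 and C8 on the right.

B: Does any hydrogen change its atom?

A: As drawn, none. C5 keeps its two hydrogens and C7 its one, and the cyano and nitro groups are drawn alike on both sides.

B: In which terms do we talk about the path?

A: Energies are given in electronic energy at B3LYP-D3(BJ)/def2-SVP in the gas phase and a barrier is counted from the minimum at the reactant end of the path, unless something else is named. Bond orders are Wiberg bond orders in the IAO basis and charges are IAO charges.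

B: How do C8 and C5 stand near the start of the stretch?

A: In the calculation, the point at 1% of the stretch of the path in which the bonds change has an electronic energy at B3LYP-D3(BJ)/def2-SVP in the gas phase of 8.0 kcal/mol above the minimum at the reactant end of the path, with 2.76 Å for C8-C5 (bond order 0.15).

B: How high is the barrier for closing C8-C5?

A: The calculation finds a barrier that comes to 10.8 kcal/mol in electronic energy above the minimum at the reactant end of the path at B3LYP-D3(BJ)/def2-SVP in the gas phase. Beside it stands a barrier that comes to 8.9 kcal/mol in electronic energy above the minimum at the reactant end of the path at ωB97M-V/def2-TZVP//B3LYP-D3(BJ)/def2-SVP in the gas phase.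

B: Where does the transition state lie?

A: The transition state is reached at 28% of the stretch of the path in which the bonds change.

B: How far has C8-C5 come in bond order at that saddle point?

A: At the transition state the forming bond stands at 24% of its change in bond order; under 40% counts as early and over 60% as late, so it is early; the per cent of the stretch measures something else, the place on the way.

B: And where on the stretch is C8-C5 halfway?

A: C8-C5 reaches half of its change at 48% of the stretch of the path in which the bonds change.

B: What does C8-C5 look like at the far side of the stretch?

A: The point at 97% of the stretch of the path in which the bonds change has an electronic energy at B3LYP-D3(BJ)/def2-SVP in the gas phase of 29.8 kcal/mol below the minimum at the reactant end of the path, with 1.67 Å for C8-C5 (bond order 0.96). The path goes on beyond the point at 97% of that stretch: the energy there is still 17.6 kcal/mol above the minimum at the product end of the path. The step has a -47.4 kcal/mol reaction energy in electronic energy between the minima at the two ends of the path at B3LYP-D3(BJ)/def2-SVP in the gas phase.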